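`FC(F)(F)c1ccc([C@@H:8]2[CH2:4][CH:5]=[N:1]2)cc1`

C4-C8 breaks, C4-C5 rises to a double bond, N1-C8 rises to a double bond and C5-N1 drops to a single bond. All of this can be read off the drawn reaction, `FC(F)(F)c1ccc([C@@H:8]2[CH2:4][CH:5]=[N:1]2)cc1>>FC(F)(F)c1ccc(/[CH:8]=[N:1]/[CH:5]=[CH2:4])cc1`, and the same changes stand in its partner, `Fc1ccc([C@@H:8]2[CH2:4][CH:5]=[N:1]2)cc1>>Fc1ccc(/[CH:8]=[N:1]/[CH:5]=[CH2:4])cc1`. Each reactant holds a four-membered ring, and each product is an open chain. N1 stays bonded to both C5 and C8 throughout, and C4 stays bonded to C5; the one connection that is lost is C4-C8.

A careful reader pins down next what was altered. The two reactions differ in one group, the group on C8: 4-(trifluoromethyl)phenyl in one member, 4-fluorophenyl in the other. C8 is an atom that loses a bond, C4-C8. The varied group therefore sits directly on a reacting atom, while the difference within it lies in the substituent on the benzene ring, trifluoromethyl or fluorine, opposite the attachment to C8.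

What has to be known, then? Does this alteration touch the barrier at all, and by how much? Where on the path does each saddle point stand? What charge sits on C8, and on C4 at the other end of the breaking bond? Where does each member end up? The drawings settle none of these questions, and each needs its own number.

For the energies, one convention applies: the level is ωB97M-V/def2-TZVP//B3LYP-D3(BJ)/def2-SVP in the gas phase and the energies are given in electronic energy, unless something else is named; a barrier is counted from the reactant at its lowest located minimum. On the barrier itself, going from the 4-fluorophenyl member to the 4-(trifluoromethyl)phenyl member raises the barrier in electronic energy above the reactant at its lowest located minimum at ωB97M-V/def2-TZVP//B3LYP-D3(BJ)/def2-SVP in the gas phase by 1.1 kcal/mol, from 29.4 kcal/mol to 30.5 kcal/mol.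

An energy gap leaves the structures open, and the saddle points of the two members have to be examined one beside the other. For the terms used there, by bond order is meant the Wiberg bond order in the IAO basis, by charge the IAO charge, at B3LYP-D3(BJ)/def2-SVP. As for the position on the path, the transition state is central in both members.

The varied group hangs on C8, and the bond that C8 gives up is C4-C8. The next thing to ask for is the charge at the two ends of that bond, one member set against the other. The two members are about the same in the charge on C4 and the charge on C8, all at the transition state.

Then the end of the step. Both reactions run from the ring to the open chain, and in each product C8 keeps its group and is doubly bonded to N1. Where does each member finish relative to its own reactant? The reaction energy in electronic energy between the separate, relaxed molecules of the two sides at ωB97M-V/def2-TZVP//B3LYP-D3(BJ)/def2-SVP in the gas phase for the 4-(trifluoromethyl)phenyl member, -8.5 kcal/mol, is higher than that for the 4-fluorophenyl member, -9.6 kcal/mol.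

One check remains: how far does the effect on the barrier hang on the method? In the calculation, the barrier in electronic energy above the reactant at its lowest located minimum at B3LYP-D3(BJ)/def2-SVP in the gas phase for the 4-fluorophenyl member, 25.5 kcal/mol, and that for the 4-(trifluoromethyl)phenyl member, 26.4 kcal/mol, are about the same.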